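`N[C:8](=[O:3])[N:1](O)[C:4](=O)O`

A hydroxyl group and two carbonyl carbons, C8 and C4, sit on N1 in the step as drawn: `N[C:8](=[O:3])[N:1](O)[C:4](=O)O>>N/[C:8]([O:3][C:4](=O)O)=[N:1]\O`. This step is classed by the bonds that change in it: a carbon-oxygen bond forms, a carbon-nitrogen bond breaks, a carbon-nitrogen single bond becomes a double bond and a carbon-oxygen double bond becomes a single bond; the other members are steps that start from one molecule, taken from two public data sets and computed anew, that share this pattern. For the class it counts which bonds change and which of them share an atom, nothing else in the molecule; no member has more than 10 non-hydrogen atoms.

What is the reactant? It is a urea with a substituted nitrogen. C8 carries an amino group and the carbonyl oxygen O3, and it is joined to N1. C4, the other carbon on N1, belongs to a carboxyl group, with a carbonyl oxygen of its own and a hydroxyl group. N1 bears no hydrogen, and its three bonds are single bonds as drawn.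

Which bonds change, and between which atoms? C4-O3 forms, joining the carboxyl carbon to the carbonyl oxygen of the urea part. N1-C4 breaks. N1-C8 rises to a double bond, and C8-O3 drops to a single bond. At the saddle point the reacting atoms N1, C8, O3 and C4 form a ring of four atoms.

What is new in the product? O3 now bridges C8 and C4 through two single bonds. C8 bears the amino group, O3 and a double bond to N1, while N1 bears that double bond and the hydroxyl group. C4 has lost its bond to nitrogen and bears three oxygens.

The geometries come from B3LYP-D3(BJ)/def2-SVP; the barriers, electronic energies in the gas phase, count from the minimum at the reactant end of the path. -2.9 kcal/mol: by so much this step's barrier moves from B3LYP-D3(BJ)/def2-SVP, 43.4 kcal/mol, to ωB97M-V/def2-TZVP, 40.5 kcal/mol. Over 122 steps of the class, computed alike, that change has a median of -1.3 kcal/mol; its middle eight tenths run from -2.6 kcal/mol to +2.0 kcal/mol: this step lies under the lower end of that span. The class's median move, -1.3 kcal/mol, is smaller than the allowance, so it is the allowance that counts; take the barrier at B3LYP-D3(BJ)/def2-SVP of a next step computed alike and add the median of its class; the barrier at ωB97M-V/def2-TZVP should lie within 3.3 kcal/mol of that: eight of ten or more of the counted steps lay inside. Taken as it is, this step's barrier at B3LYP-D3(BJ)/def2-SVP misses the one at ωB97M-V/def2-TZVP by 2.9 kcal/mol; once the median is added the distance is 1.6 kcal/mol (the sum: 42.1 kcal/mol): within the allowance; the allowance is the longer of the span's two sides from the median, so a step beyond the end nearer the median can still lie within the allowance. The 122 steps counted include this step.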